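`CC[C:9](=[C:3]=[O:1])[C:10](C)=[O:5].C[C:2](C(F)(F)F)=[O:8]`

Both reactions start from a ketene carbon, C3, which is double-bonded to O1 and to C9. C9 also carries an acetyl group, made up of C10, its methyl group and the oxygen O5. The partner in both cases is `C[C:2](=[O:8])C(F)(F)F`, whose carbonyl carbon C2 bears a methyl group and a trifluoromethyl group and is double-bonded to O8. The two ketenes are `CC[C:9](=[C:3]=[O:1])[C:10](C)=[O:5]`, the ethyl member, and `CC(=O)C(=C=O)CC#N`, the cyanomethyl member.

Which bonds must change? O5-C2 forms and C3-O8 forms. C10-C9 rises to a double bond, while O5-C10, C9-C3 and C2-O8 each drop to a single bond. The products, `CCC1=C(C)O[C@](C)(C(F)(F)F)OC1=O` and `CC1=C(CC#N)C(=O)O[C@@](C)(C(F)(F)F)O1`, each contain a six-membered ring.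

Where does the one change sit? The varied group stands on C9. That atom gains no new bond, and it is bonded to both C3 and C10. The ethyl group and the cyanomethyl group are therefore one bond away from the ketene carbon that must take up O8.

What should the change do? The forecaster reasoned that O8 would be a weak donor and that its approach to C3 would be the main event. It reasoned that an ethyl group would push density into the ketene and blunt C3 slightly. It reasoned that a cyanomethyl group would pull density out through C9 and make C3 a better target. The forecaster expected the lower barrier for the cyanomethyl member, and it guessed a size for the gap.

Barriers are counted from the separated molecules; unless something else is named they are given in electronic energy, in the gas phase, at ωB97M-V/def2-TZVP//B3LYP-D3(BJ)/def2-SVP. The blind forecast that the cyanomethyl member would have the lower barrier holds: the barrier in electronic energy above the separated molecules at ωB97M-V/def2-TZVP//B3LYP-D3(BJ)/def2-SVP in the gas phase for the cyanomethyl member, 5.3 kcal/mol, is lower than that for the ethyl member, 6.9 kcal/mol. As to the gap itself, the blind forecast of 1.5 kcal/mol for the gap by which the cyanomethyl member would lie below the other, both barriers taken in electronic energy above the separated molecules at ωB97M-V/def2-TZVP//B3LYP-D3(BJ)/def2-SVP in the gas phase, came out 0.1 kcal/mol too small, which counts as a hit.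

The barrier in electronic energy above the separated molecules at ωB97M-V/def2-TZVP//B3LYP-D3(BJ)/def2-SVP in the gas phase of the ethyl member lies 1.6 kcal/mol above that of the cyanomethyl member.

What do the two transition states look like? The bonds to ask about are C3-O8, at the ketene carbon beside the varied group, and O5-C2, at the far end of the acetyl group. The bond orders are of Wiberg's kind, in the IAO basis and the charges are IAO charges, at B3LYP-D3(BJ)/def2-SVP. In the ethyl member's structure, O5-C2 and C3-O8 are about equally far along at the transition state of the ethyl member. Turning to the other structure, C3-O8 and O5-C2 are about equally far along at the transition state of the cyanomethyl member. On the position along the path, the transition state is early in both members.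

What of the atoms themselves? The two members are about the same in the mean share of their change in bond order that the two forming bonds have made, the charge on O5, the charge on C3, the charge on C2 and the synchronicity, all at the transition state. The partner's oxygen carries a charge of -0.42 e on O8 at the transition state of the ethyl member and a charge of -0.40 e on O8 at the transition state of the cyanomethyl member.

Where does the step end? Both members close the ring, and the reaction energy in electronic energy between the separate, relaxed molecules of the two sides at ωB97M-V/def2-TZVP//B3LYP-D3(BJ)/def2-SVP in the gas phase for the ethyl member, -31.7 kcal/mol, is higher than that for the cyanomethyl member, -33.3 kcal/mol.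

How far does the difference hang on the method? The barrier in electronic energy above the separated molecules at B3LYP-D3(BJ)/def2-SVP in the gas phase for the cyanomethyl member, 0.7 kcal/mol, is lower than that for the ethyl member, 1.8 kcal/mol.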